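The pair, chloro member then fluoro member: `O=[C:7]1[CH:2]=[C:6](Cl)[C@H:5]1Cl>>O=[C:7]=[CH:2]/[C:6](Cl)=[CH:5]/Cl` and `O=[C:7]1[CH:2]=[C:6](Cl)[C@@H:5]1F>>O=[C:7]=[CH:2]/[C:6](Cl)=[CH:5]/F`.

The two reactions shown share their class: either one, taken from left to right as drawn, is an electrocyclic ring opening of a cyclobutenone to a vinylketene.

Same in both: the chloro member and the fluoro member each have a four-membered carbon ring on the left-hand side, with a carbonyl group and a ring double bond in it. Labels: C7 is the carbonyl carbon, C2 carries a hydrogen, C6 carries a chlorine, and C5 sits between C6 and C7. On the right-hand side of each stands an open chain of those four carbons, with C7 and its oxygen at one end and C5 at the other. C7-C5 breaks. C7-C2 rises to a double bond, C6-C5 rises to a double bond, and C2-C6 drops to a single bond. The one changed group sits on C5: a chlorine atom in the chloro member, a fluorine atom in the fluoro member. That puts it directly on an atom whose bonds change, on both sides: on the left on the ring carbon bonded to C7, on the right on the chain end, at the C6-C5 double bond.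

Only the level changes; the reaction energies stay electronic and in the gas phase; reaction energies are ranked with their signs, the more negative being the lower, and not ranked at 1.0 kcal/mol or less apart; the structures of reactants and products were optimised once, at B3LYP-D3(BJ)/def2-SVP, and both levels use them; for both members the reaction energy is taken between the reactant and the product, each at its lowest located minimum, right-hand side less left-hand side.

The chloro member has a reaction energy of -3.5 kcal/mol at M06-2X/def2-TZVP, the fluoro member one of -2.4 kcal/mol; the difference comes to 1.1 kcal/mol, and the lower value belongs to the chloro member.

For the reaction energy at ωB97M-V/def2-TZVP the calculation returns -1.1 kcal/mol for the chloro member and -0.1 kcal/mol for the fluoro member, 1.0 kcal/mol from each other: no lower member is named.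

On paper, the fluoro member's reaction forwards and the chloro member's backwards add up to an exchange, whose energy is the fluoro member's reaction energy less the chloro member's.

From M06-2X/def2-TZVP to ωB97M-V/def2-TZVP, +2.4 kcal/mol is the shift of the chloro member's reaction energy and +2.3 kcal/mol that of the fluoro member's; that takes the difference from +1.1 kcal/mol to +1.0 kcal/mol: a change of 0.1 kcal/mol.

For 350 pairs from 307 reactions of the class, this change of level shifts a reaction energy by 2.4 kcal/mol and the difference within a pair by 0.3 kcal/mol, median sizes; in eight pairs out of ten the difference changes by at most 0.6 kcal/mol; for the 247 pairs that can be ranked at M06-2X/def2-TZVP, the ranking at ωB97M-V/def2-TZVP is the same in 229, reversed in none and too close to call in 18; this pair is part of that count.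

Given a further pair from this class, the difference at M06-2X/def2-TZVP serves as the estimate at ωB97M-V/def2-TZVP, to within 0.6 kcal/mol eight times out of ten; in 229 of the 247 ranked pairs the lower member stays the same; one reaction energy alone shifts by 2.4 kcal/mol in the median, at least double the 0.3 kcal/mol of a difference; the accuracy of either level is not what these counts test.

This pair's own difference changes by 0.1 kcal/mol between the two settings, within the rule's 0.6 kcal/mol; the chloro member lies lower at M06-2X/def2-TZVP, while at ωB97M-V/def2-TZVP no lower member can be named.

How often such an estimate holds was counted on some computed cases of the class; for further cases it may hold less often.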